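`C[B:6](C)[C@H:5]1[CH:7]=[CH:4][CH:1]=[C:9]1C1CC1>>C[B:6](C)[C@@H:7]1[CH:5]=[C:9](C2CC2)[CH:1]=[CH:4]1`

`C[B:6](C)[C@@H:5]1[CH:7]=[CH:4][CH:1]=[C:9]1c1cccc(F)c1>>C[B:6](C)[C@H:7]1[CH:5]=[C:9](c2cccc(F)c2)[CH:1]=[CH:4]1`

Each of the two reactions drawn here, read from left to right, is a [1,5]-sigmatropic shift of a boryl group around a cyclopentadiene ring.

The single change between the two structures is the group on C9: the cyclopropyl member carries a three-membered carbon ring there, and the 3-fluorophenyl member carries a benzene ring with fluorine two ring bonds from the carbon attached to C9. Each reactant is a cyclopentadiene, a five-membered carbon ring that runs C5, C7, C4, C1, C9 and back to C5. C5 is the saturated ring atom, and it bears a hydrogen and a dimethylboryl group with its boron atom labelled B6. Double bonds join C7 to C4 and C1 to C9; C7, C4 and C1 each carry one hydrogen, and C9 carries the varied group. In both reactions B6-C7 forms and B6-C5 breaks. Within the ring, C5-C9 rises to a double bond, C4-C1 rises to a double bond, C7-C4 drops to a single bond and C1-C9 drops to a single bond. The varied group sits next to a reacting atom: C9 is bonded directly to C5, the carbon that loses boron, and stands two bonds from C7, the carbon that gains it. The bond from C9 to the group is drawn alike on both sides. Each product is an isomer of its reactant and again a cyclopentadiene: C7 is now the saturated ring atom, bearing hydrogen and the dimethylboryl group, and C5 lies between it and C9.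

The numbers compared are electronic energies in the gas phase; the two barriers have one kind of zero: the reactant at its lowest located minimum; the energies at both levels rest on the geometries optimised at B3LYP-D3(BJ)/def2-SVP; no lower barrier is named where the two lie within 1.0 kcal/mol.

At B3LYP/def2-SVP, the cyclopropyl member has a barrier of 3.1 kcal/mol and the 3-fluorophenyl member one of 4.3 kcal/mol; between the two lies a gap of 1.2 kcal/mol, the cyclopropyl member being the lower.

At B3LYP-D3(BJ)/def2-SVP one finds a barrier of 3.6 kcal/mol for the cyclopropyl member and of 5.0 kcal/mol for the 3-fluorophenyl member, a gap of 1.4 kcal/mol with the cyclopropyl member as the lower.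

With the change of level the cyclopropyl member's barrier moves by +0.5 kcal/mol and the 3-fluorophenyl member's by +0.7 kcal/mol; taken as the 3-fluorophenyl member's barrier less the cyclopropyl member's, the gap is +1.2 kcal/mol at B3LYP/def2-SVP and +1.4 kcal/mol at B3LYP-D3(BJ)/def2-SVP, a move of 0.2 kcal/mol.

With 71 pairs of 53 reactions of this class counted, 0.5 kcal/mol is the median size of a barrier's move and 0.3 kcal/mol that of a gap's; eight of ten gaps move by 0.7 kcal/mol or less; of the 38 pairs whose gap is called at B3LYP/def2-SVP, the order is kept at B3LYP-D3(BJ)/def2-SVP by 35, turned round by none and too close to call for 3; the count holds this pair too.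

When a further pair of the class is taken up, the gap at B3LYP-D3(BJ)/def2-SVP is usually found within 0.7 kcal/mol of the gap at B3LYP/def2-SVP; a barrier by itself moves by 0.5 kcal/mol in the median, more than a gap (0.3 kcal/mol) but less than twice as far; none of these numbers says how accurate either level is.

Worked on this pair: a move of 0.2 kcal/mol, within the 0.7 kcal/mol that eight of ten keep; and the order stands: the lower barrier is the cyclopropyl member's at B3LYP/def2-SVP and at B3LYP-D3(BJ)/def2-SVP.

How often such an estimate holds was counted on some computed cases of the class; for further cases it may hold less often.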